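`C[SiH:5](C)[CH2:1][C:3](c1ccc([N+](=O)[O-])cc1)=[O:7]`

On one side of the carbonyl carbon C3 sits a para-nitrophenyl ring; on the other sits the methylene carbon C1, and C1 carries a dimethylsilyl group through Si5: `C[SiH:5](C)[CH2:1][C:3](c1ccc([N+](=O)[O-])cc1)=[O:7]>>C[SiH:5](C)[O:7][C:3](c1ccc([N+](=O)[O-])cc1)=[CH2:1]`. As drawn, from left to right, this step is a 1,3-shift of a silyl group from carbon to oxygen.

The reactant is an aryl ketone with silicon one carbon away from the carbonyl group. C3 has three neighbours: a ring carbon, C1 and O7, with a double bond to O7. C1 bears two hydrogens, C3 and Si5. Si5 bears two methyl groups, one hydrogen and C1, and the two methyl groups and the hydrogen stay on silicon from one side of the arrow to the other. O7 is bonded to C3 alone in the reactant. The nitro group stands on the ring at the position opposite C3. Its nitrogen carries a formal plus charge and one of its oxygens a formal minus charge, and the molecule as a whole is neutral. Neither the ring nor the nitro group has a bond that changes in this step.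

Four bonds change among four atoms. Si5-C1 breaks and Si5-O7 forms. C1-C3 rises to a double bond, and C3-O7 drops to a single bond. The product, `[CH2:1]=[C:3]([O:7][SiH:5](C)C)c1ccc([N+](=O)[O-])cc1`, is a silyl enol ether: C1 is now a terminal methylene end, C3 bears the ring and the new double bond, and O7 links C3 to Si5.

Geometries from B3LYP-D3(BJ)/def2-SVP; on them electronic energies in the gas phase, barriers from the reactant at its lowest located minimum. At B3LYP-D3(BJ)/def2-SVP this step's barrier is 33.8 kcal/mol, at B3LYP-D3(BJ)/def2-TZVP 32.2 kcal/mol: a move by -1.6 kcal/mol. Of its class 118 steps are computed alike: for them that move has a median of -1.6 kcal/mol, and eight of ten lie between -2.1 kcal/mol and -1.2 kcal/mol: this step lies inside that span. What to allow for on a next step of this class computed alike: 0.5 kcal/mol around the barrier at B3LYP-D3(BJ)/def2-SVP with the class's median added, as in eight of ten or more of these steps. For this step too the sum came within the allowance: 32.2 kcal/mol, 0.0 kcal/mol from its barrier at B3LYP-D3(BJ)/def2-TZVP; taken as it is, the barrier at B3LYP-D3(BJ)/def2-SVP misses that at B3LYP-D3(BJ)/def2-TZVP by 1.6 kcal/mol; this step is one of the 118 steps counted.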